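Notes on this ring, reading the drawing before anything else. The ring is `C[C@@H:2]1[CH:3]=[C:6](c2ccc(F)cc2)[CH2:5][N:8]=[N:7]1`. It has six atoms, two of them nitrogens joined by a double bond. C2 carries the methyl group and one hydrogen, and it is bonded to N7. C5 is a plain methylene end, bonded to N8. C6 carries the fluorophenyl group and stands next to C5. C3 bears one hydrogen and stands next to C2. C3 and C6 share the ring's carbon-carbon double bond, which lies opposite the N8-N7 double bond.

Here is the whole step, left to right: `C[C@@H:2]1[CH:3]=[C:6](c2ccc(F)cc2)[CH2:5][N:8]=[N:7]1>>C/[CH:2]=[CH:3]/[C:6](c1ccc(F)cc1)=[CH2:5].[N:8]#[N:7]`. As drawn, from left to right, this step is a retro-Diels-Alder loss of dinitrogen from a 3,6-dihydropyridazine to a diene.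

Reading the bonds off the two sides: C2-N7 breaks and C5-N8 breaks. C2-C3 rises to a double bond, and C6-C5 rises to a double bond. C3-C6 drops to a single bond. N8-N7 goes from the double bond of the ring to the triple bond of dinitrogen. The methyl group and the fluorophenyl ring stay untouched in the drawing, and the two nitrogens leave as one molecule.

From the structures alone, what should happen? The forecaster reasoned that such extrusions pass over a single transition state with no intermediate, so it expected one stage. It expected a transition state that would come early, because the product side should lie a long way downhill. The forecaster pictured the breaking bonds as only partly stretched at that saddle. The forecaster reasoned that the aryl conjugation developing at C6 and the methyl group on C2 would both lower the barrier. From that it guessed a figure for the height. The forecaster thought C2-N7 would be the weaker of the two breaking bonds, with the methyl group on its carbon. It reasoned that the methylene end at C5 would gain less from early cleavage. The forecaster expected C2-N7 to run ahead of C5-N8 on one concerted path.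

Now the calculation, walking the path from the reactant end. Two conventions to keep straight before any figure. What follows is electronic energy at B3LYP-D3(BJ)/def2-SVP in the gas phase wherever nothing else is named, with each barrier counted from the minimum at the reactant end of the path. The bond orders are of Wiberg's kind, in the IAO basis.

What to watch on the walk: the two carbon-nitrogen bonds of the ring, each with its length and its bond order. I start with both of them in view, and at 4% of the stretch of the path in which the bonds change the electronic energy at B3LYP-D3(BJ)/def2-SVP in the gas phase is 3.1 kcal/mol above the minimum at the reactant end of the path, with C2-N7 at 1.63 Å (bond order 0.84), C5-N8 at 1.56 Å (0.90).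

Next question: where along the stretch is the top of the climb? The transition state comes at 28% of the stretch of the path in which the bonds change. The blind forecast that the transition state would be early holds: judged by how far the bond changes have come, the transition state is early.

How high is that top? The calculation gives a barrier of 9.1 kcal/mol in electronic energy above the minimum at the reactant end of the path at B3LYP-D3(BJ)/def2-SVP in the gas phase. Beside it I note a barrier of 12.5 kcal/mol in electronic energy above the minimum at the reactant end of the path at ωB97M-V/def2-TZVP//B3LYP-D3(BJ)/def2-SVP in the gas phase. On the height, the blind forecast of 25.0 kcal/mol for the barrier in electronic energy above the minimum at the reactant end of the path at B3LYP-D3(BJ)/def2-SVP in the gas phase lies 15.9 kcal/mol over the calculated value.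

How many stages does the path have? The blind forecast that the path would run in one stage holds: the path has a single stage.

Do the two ring bonds go together or one after the other? C2-N7 is half changed at 33% of the stretch of the path in which the bonds change. C5-N8 is half changed at 38% of that stretch. For the sequence, the blind forecast that C2-N7 would change before C5-N8 along the path stays open: the calculation does not settle it.

Past the saddle I look at the same two bonds again, and at 99% of the stretch of the path in which the bonds change the electronic energy at B3LYP-D3(BJ)/def2-SVP in the gas phase is 21.6 kcal/mol below the minimum at the reactant end of the path, with C2-N7 at 2.51 Å (bond order 0.05), C5-N8 at 2.54 Å (0.05). At 99% of that stretch the path is not yet at its end: the energy there lies 9.6 kcal/mol above the minimum at the product end of the path. The step as a whole carries a reaction energy in electronic energy between the minima at the two ends of the path at B3LYP-D3(BJ)/def2-SVP in the gas phase that comes to -31.2 kcal/mol.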